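`CC/[CH:7]=[N+:4](/C)[O-:3].CC(=O)O[CH:5]=[CH2:2]`

What happens to the barrier of this nitrone cycloaddition when the group on C5 is an acetoxy group in one reaction and a cyclopropyl group in the other?

Good question; let us begin with the drawings. Take the acetoxy reaction as drawn: `CC/[CH:7]=[N+:4](/C)[O-:3].CC(=O)O[CH:5]=[CH2:2]>>CC[C@H:7]1[N:4](C)[O:3][C@@H:5](OC(C)=O)[CH2:2]1`. On the nitrone, C7 carries an ethyl group, N4 carries a methyl group, and O3 is bonded to N4. On the alkene, C5 carries the acetoxy group through its oxygen, and C2 is the bare methylene end. The cyclopropyl reaction uses the same nitrone with another alkene: `CC/[CH:7]=[N+:4](/C)[O-:3].C1CC1[CH:5]=[CH2:2]>>CC[C@H:7]1[N:4](C)[O:3][C@@H:5](C2CC2)[CH2:2]1`. Here C5 carries the cyclopropyl group, and C2 is again the methylene end. In both reactions C7-C2 forms and O3-C5 forms, closing a five-membered ring, while C7-N4 and C2-C5 each drop to a single bond. The one change sits directly on C5, an atom that gains a bond.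

From these structures the forecaster reasoned that the acetoxy oxygen would put a lone pair directly on C5. It expected that lone pair to raise the alkene's occupied orbital, and it expected the pull of the ester to lower the empty one. The forecaster thought the cyclopropyl ring would overlap with the alkene only in particular conformations, and that this alkene would behave much like an ordinary alkyl-substituted one. It expected a stronger electrostatic match between C5 and the nitrone oxygen in the acetoxy member. The forecaster concluded that the acetoxy member would have the lower barrier, and it guessed a size for the gap.

Unless something else is named, an energy here is an electronic energy at ωB97M-V/def2-TZVP on geometries from B3LYP-D3(BJ)/def2-SVP in the gas phase and a barrier is counted from the separated molecules. The blind forecast that the acetoxy member would have the lower barrier holds: the barrier in electronic energy above the separated molecules at ωB97M-V/def2-TZVP//B3LYP-D3(BJ)/def2-SVP in the gas phase for the acetoxy member, 12.0 kcal/mol, is lower than that for the cyclopropyl member, 13.6 kcal/mol. On the size of the gap, the blind forecast of 1.5 kcal/mol for the gap by which the acetoxy member would lie below the other, both barriers taken in electronic energy above the separated molecules at ωB97M-V/def2-TZVP//B3LYP-D3(BJ)/def2-SVP in the gas phase, came out 0.1 kcal/mol too small, which counts as a hit. The barrier in electronic energy above the separated molecules at ωB97M-V/def2-TZVP//B3LYP-D3(BJ)/def2-SVP in the gas phase of the acetoxy member lies 1.6 kcal/mol below that of the cyclopropyl member.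

Now look at the two transition states, both exo, with the reacting atoms in a ring of five. One convention comes in here: by bond order is meant the Wiberg bond order in the IAO basis, at B3LYP-D3(BJ)/def2-SVP. The group that was changed stands on C5. The bond to look at then is O3-C5. O3-C5 at the transition state of the acetoxy member, 2.16 Å, is shorter than that bond at the transition state of the cyclopropyl member, 2.21 Å. For the other new bond, the calculation has C7-C2 measuring 2.15 Å at the transition state of the acetoxy member and C7-C2 measuring 2.12 Å at the transition state of the cyclopropyl member.

Now take how far each bond has come. The two members are about the same in the share of its change in bond order that C7-C2 has made and the share of its change in bond order that O3-C5 has made, all at the transition state. On the place of the saddle point along the path, the transition state is early in both members. Where the step ends, the reaction energy in electronic energy between the separate, relaxed molecules of the two sides at ωB97M-V/def2-TZVP//B3LYP-D3(BJ)/def2-SVP in the gas phase for the acetoxy member, -37.4 kcal/mol, is lower than that for the cyclopropyl member, -33.1 kcal/mol. A second pair of barriers completes the comparison: the barrier in electronic energy above the separated molecules at B3LYP-D3(BJ)/def2-SVP in the gas phase for the acetoxy member, 6.6 kcal/mol, is lower than that for the cyclopropyl member, 8.5 kcal/mol.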